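Let us put the reaction on the board and read it before we ask anything of it: `O=[C:2]=[C:9](F)F.CC[C:5]#[C:8]C(=O)OC>>CC[C:5]1=[C:8](C(=O)OC)[C:2](=O)[C:9]1(F)F`. On the left stand two small molecules. In the ketene, C2 is the central carbon, double-bonded to an oxygen on one side and to C9 on the other, and C9 carries two fluorines. In the alkyne, C5 carries an ethyl group and C8 carries a methyl ester group. On the right we count a ring of four carbons: C5, C8, C2 and C9. C2 keeps its oxygen as a carbonyl group, C9 keeps both fluorines, and the ethyl group and the ester stay outside the ring on C5 and C8.

The step drawn here, read from left to right, is a [2+2] cycloaddition of a ketene with an alkyne to a cyclobutenone.

Two bonds form, C9-C5 and C2-C8. Each joins a ketene carbon to an alkyne carbon: the carbon with the fluorines goes to the carbon with the ethyl group, and the carbonyl carbon goes to the carbon with the ester. C9-C2 drops to a single bond. C8-C5 is drawn triple on the left and double on the right.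

Now we walk along the path with these atoms in view. What follows is electronic energy at B3LYP-D3(BJ)/def2-SVP in the gas phase, with each barrier counted from the complex of the two partners, wherever nothing else is named. Bond orders are Wiberg bond orders in the IAO basis and charges are IAO charges.

We put our eye on the pair C9-C5 and C2-C8: the point at 2% of the stretch of the path in which the bonds change has an electronic energy at B3LYP-D3(BJ)/def2-SVP in the gas phase of 6.5 kcal/mol above the complex of the two partners, with 2.97 Å for C9-C5 (bond order 0.02), 2.39 Å for C2-C8 (0.10).

How high does the path climb from the complex? The calculation gives a 9.2 kcal/mol barrier above the complex of the two partners, in electronic energy at B3LYP-D3(BJ)/def2-SVP in the gas phase, and beside it stands a 10.9 kcal/mol barrier above the complex of the two partners, in electronic energy at ωB97M-V/def2-TZVP//B3LYP-D3(BJ)/def2-SVP in the gas phase.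

Where on the stretch does the transition state lie? 14% of the stretch of the path in which the bonds change lies before the transition state.

And how far have the two forming bonds come at that saddle point? At the transition state the two forming bonds stand, on average, at 20% of their change in bond order; under 40% counts as early and over 60% as late, so it is early; the per cent of the stretch measures something else, the place on the way.

Which of the two, C9-C5 or C2-C8, has come further there? At the transition state, C9-C5 is less advanced than C2-C8.

Do the two bonds change together, or one after the other? Along the path C2-C8 changes before C9-C5.

Where along the stretch does each bond reach the middle of its change? C2-C8 has made half of its change by 19% of the stretch of the path in which the bonds change, and C9-C5 has made half of its change by 67% of that stretch.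

The path runs in two stages through a single transition state, with no minimum between them.

We return to the same pair, C9-C5 and C2-C8, with the ring of four carbons in mind: the point at 98% of the stretch of the path in which the bonds change has an electronic energy at B3LYP-D3(BJ)/def2-SVP in the gas phase of 30.5 kcal/mol below the complex of the two partners, with 1.65 Å for C9-C5 (bond order 0.88), 1.48 Å for C2-C8 (0.98).

From the point at 98% of that stretch the energy has 38.0 kcal/mol yet to fall to the minimum at the product end of the path. The step as a whole has a reaction energy that comes to -68.5 kcal/mol between the minima at the two ends of the path, in electronic energy at B3LYP-D3(BJ)/def2-SVP in the gas phase.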